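The forecaster could see the two reactants, `C=C[CH:8]=[CH2:1]` and `[H]/[N:2]=[C:4](\N)[CH3:5]`, the single product `C=C[CH:8]([CH2:1][NH:2][C-:4]=[NH2+])[CH3:5]`, and the bonds that change. It could see no geometry of the saddle point and no energy.

Read off the drawn structures, the step is this. The methyl carbon C5 is bonded to C4 in the amidine, and to C8 in the product: C5-C4 breaks and C5-C8 forms. The imine nitrogen N2 is joined to the terminal carbon C1 of the diene in the product, a new bond N2-C1. C8 and C1 share a double bond in the diene, and C8-C1 drops to a single bond, as does C4-N2, while the bond from C4 to the amino nitrogen rises to a double bond. The five reacting atoms make up a ring of five at the saddle point. In the product C4 carries a formal negative charge beside a positively charged nitrogen.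

The forecaster reasoned that the cost would lie in the breaking bond, an ordinary single bond between two carbons with nothing to ease its loss. It pictured the methyl group bridged between its old and its new carbon partner, an arrangement it thought slow for alkyl shifts of this kind. The forecaster judged the drive to be poor, since the product should hold a carbene-like carbon of high energy and the diene would give up its conjugation in exchange for two plain single bonds. A very high barrier was therefore expected. The forecaster inferred from the unfavourable energy balance that the transition state should be late. It expected the methyl carbon to stand at a stretched distance from its old partner, and the forming carbon-carbon contact was expected to be somewhat longer than the breaking one.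

Now to what the calculation gives for the geometry. At the saddle point it finds 2.31 Å for C5-C8 and 1.53 Å for N2-C1 and 2.16 Å for C5-C4 at the transition state. How far these bonds have changed needs a definition: by bond order is meant the Wiberg bond order in the IAO basis, by charge the IAO charge, at B3LYP-D3(BJ)/def2-SVP on the data set's geometries. On the bond from nitrogen to the diene terminus: N2-C1 has made 88% of its change in bond order at the transition state. On the two bonds of the methyl carbon: C5-C8 has made 44% of its change in bond order, and C5-C4 has made 59% of its change in bond order. The calculation also finds that at the transition state, C5-C8 is less advanced than N2-C1, and that at the transition state, C5-C4 is less advanced than N2-C1. For the three bonds as a group, on average the three forming and breaking bonds stand at 64% of their change in bond order at the transition state, and the calculation assigns a synchronicity of 0.81 at the transition state. The former double bond of the diene shows a bond order of 1.09 for C8-C1 at the transition state, and the amidine bond shows a bond order of 1.54 for C4-N2.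

The energies need their convention stated: what follows is electronic energy at B3LYP-D3/TZVP in the gas phase wherever nothing else is named, with each barrier counted from the separate reactants, each as the data set optimised it on its own. The saddle point and the energies, at B3LYP-D3/TZVP, come from the RGD1 data set, which assigned the saddle point to this reaction with a trained classifier and reports no path followed from it at a DFT level; ours, on the data set's geometries, are the bond orders and charges, at B3LYP-D3(BJ)/def2-SVP. For the forward direction the calculation gives a barrier in electronic energy at B3LYP-D3/TZVP in the gas phase (above the separate reactants, each as the data set optimised it on its own) that comes to 90.4 kcal/mol. The balance between the two sides is a reaction energy of 16.0 kcal/mol in electronic energy at B3LYP-D3/TZVP in the gas phase (between the molecules of the two sides, each as the data set optimised it on its own). For the way back the calculation gives a reverse barrier in electronic energy at B3LYP-D3/TZVP in the gas phase (above the product as the data set optimised it on its own) that comes to 74.4 kcal/mol.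

The verdicts can be taken item by item. On the height of the barrier: the blind forecast of 70.0 kcal/mol for the barrier in electronic energy at B3LYP-D3/TZVP in the gas phase (above the separate reactants, each as the data set optimised it on its own) came out 20.4 kcal/mol too low. On the position of the transition state: the blind forecast that the transition state would be late holds: this is a late transition state. On the forming carbon-carbon bond: the blind forecast of 2.22 Å for C5-C8 at the transition state came out 0.09 Å too short, which counts as a hit. On the breaking carbon-carbon bond: the forecast of 2.15 Å for C5-C4 came out 0.01 Å too short, which counts as a hit.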